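I start from what is drawn: `c1cc([N+:4](=[CH2:3])[CH-:8]/[CH:10]=[CH:6]\[CH3:7])ccn1>>c1cc([N:4]([CH3:3])/[CH:8]=[CH:10]\[CH:6]=[CH2:7])ccn1`. On the left, N4 carries a pyridine ring, the methylene carbon C3 and the carbon C8. N4 has the formal plus charge, and C8 has the formal minus charge. C8 is joined to C10, C10 is double-bonded to C6, and C6 bears the methyl carbon C7. H7 sits on C7.

The step drawn here, read from left to right, is a [1,6] shift of hydrogen from a methyl group, cis to the dipole on the far carbon of the vinyl group, to the methylene end of a vinyl azomethine ylide, giving an N-methyl-1-aminodiene.

Now the bookkeeping, bond by bond. H7-C3 forms and H7-C7 breaks. C7-C6 rises to a double bond. C10-C8 rises to a double bond. C6-C10 drops to a single bond, and N4-C3 drops to a single bond. The right side carries no formal charge.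

Two questions are open. How high is the saddle point of this step? How far does that number differ from one level to another?

The saddle point and the minima on both sides were optimised at B3LYP-D3(BJ)/def2-SVP. I keep those geometries throughout, and every other level is a single point on them. I write down the setting, unless another is named: electronic energy, B3LYP-D3(BJ)/def2-SVP, the gas phase, with a barrier measured from the reactant at its lowest located minimum.

The calculation puts the step at a barrier that comes to 7.2 kcal/mol in electronic energy above the reactant at its lowest located minimum at B3LYP-D3(BJ)/def2-SVP in the gas phase. For the whole step I note a reaction energy that comes to -28.4 kcal/mol in electronic energy between the reactant and the product, each at its lowest located minimum at B3LYP-D3(BJ)/def2-SVP in the gas phase.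

Now the other levels, one at a time. I take the basis set in hand first. On those geometries I find a barrier that comes to 9.0 kcal/mol in electronic energy above the reactant at its lowest located minimum at B3LYP-D3(BJ)/def2-TZVP//B3LYP-D3(BJ)/def2-SVP in the gas phase. In electronic energy in the gas phase, the change from B3LYP-D3(BJ)/def2-SVP to B3LYP-D3(BJ)/def2-TZVP//B3LYP-D3(BJ)/def2-SVP raises the barrier, counted from the reactant at its lowest located minimum, by 1.8 kcal/mol. For the whole step I record a reaction energy that comes to -28.0 kcal/mol in electronic energy between the reactant and the product, each at its lowest located minimum at B3LYP-D3(BJ)/def2-TZVP//B3LYP-D3(BJ)/def2-SVP in the gas phase.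

Next I take another level. Here the saddle point stands at a barrier that comes to 9.4 kcal/mol in electronic energy above the reactant at its lowest located minimum at B3LYP/def2-SVP//B3LYP-D3(BJ)/def2-SVP in the gas phase. In electronic energy in the gas phase, the change from B3LYP-D3(BJ)/def2-SVP to B3LYP/def2-SVP//B3LYP-D3(BJ)/def2-SVP raises the barrier, counted from the reactant at its lowest located minimum, by 2.2 kcal/mol. The two ends of the step are separated by a reaction energy that comes to -27.9 kcal/mol in electronic energy between the reactant and the product, each at its lowest located minimum at B3LYP/def2-SVP//B3LYP-D3(BJ)/def2-SVP in the gas phase.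

Then comes a further level. I write down a barrier that comes to 9.8 kcal/mol in electronic energy above the reactant at its lowest located minimum at B3LYP/6-31G(d)//B3LYP-D3(BJ)/def2-SVP in the gas phase. In electronic energy in the gas phase, the change from B3LYP-D3(BJ)/def2-SVP to B3LYP/6-31G(d)//B3LYP-D3(BJ)/def2-SVP raises the barrier, counted from the reactant at its lowest located minimum, by 2.6 kcal/mol. The two ends now stand apart by a reaction energy that comes to -28.6 kcal/mol in electronic energy between the reactant and the product, each at its lowest located minimum at B3LYP/6-31G(d)//B3LYP-D3(BJ)/def2-SVP in the gas phase.

Two levels remain. On the same geometries I find a barrier that comes to 8.6 kcal/mol in electronic energy above the reactant at its lowest located minimum at M06-2X/6-311+G(d,p)//B3LYP-D3(BJ)/def2-SVP in the gas phase. In electronic energy in the gas phase, the change from B3LYP-D3(BJ)/def2-SVP to M06-2X/6-311+G(d,p)//B3LYP-D3(BJ)/def2-SVP raises the barrier, counted from the reactant at its lowest located minimum, by 1.4 kcal/mol. For the whole step I record a reaction energy that comes to -31.9 kcal/mol in electronic energy between the reactant and the product, each at its lowest located minimum at M06-2X/6-311+G(d,p)//B3LYP-D3(BJ)/def2-SVP in the gas phase.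

Now the last one. Here the saddle point stands at a barrier that comes to 8.4 kcal/mol in electronic energy above the reactant at its lowest located minimum at ωB97X-D/def2-TZVP//B3LYP-D3(BJ)/def2-SVP in the gas phase. In electronic energy in the gas phase, the change from B3LYP-D3(BJ)/def2-SVP to ωB97X-D/def2-TZVP//B3LYP-D3(BJ)/def2-SVP raises the barrier, counted from the reactant at its lowest located minimum, by 1.2 kcal/mol. For the whole step I note a reaction energy that comes to -31.7 kcal/mol in electronic energy between the reactant and the product, each at its lowest located minimum at ωB97X-D/def2-TZVP//B3LYP-D3(BJ)/def2-SVP in the gas phase.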